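`C=[C:9]1O[C:7](C)=[C:5](C)[C:4]1=[O:2]`

Let us start with the bonds. C9-C7 forms, and C4-C9 breaks. We draw the reactant, `C=[C:9]1O[C:7](C)=[C:5](C)[C:4]1=[O:2]`, a five-membered ring in which C9 carries a methylene group outside the ring and is joined both to the ring oxygen and to the carbonyl carbon C4. C7 is the other carbon on that ring oxygen, and it is drawn with a double bond to C5. In the product, `C=[C:9]1O[C@@:7]1(C)[C:5](C)=[C:4]=[O:2]`, C9, the ring oxygen and C7 make up a three-membered ring, and the fragment made of C5, C4 and O2 hangs from C7 as a chain.

We go through the other bonds as drawn. C7-C5 drops to a single bond. C4-C5 rises to a double bond. O2 keeps its drawn double bond to C4, so C4 ends up with two double bonds, to C5 on one side and to O2 on the other.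

At the saddle point, four of the five labelled atoms form a ring, and one bond that changes only in its computed order, C4-O2, lies outside that ring.

Now we need an energy, and we have to say what kind. Here is our convention: what follows is electronic energy at B3LYP-D3(BJ)/def2-SVP in the gas phase wherever nothing else is named, with each barrier counted from the minimum at the reactant end of the path. At the level of the geometry itself, the calculation puts on this step a barrier of 88.0 kcal/mol in electronic energy above the minimum at the reactant end of the path at B3LYP-D3(BJ)/def2-SVP in the gas phase.

A barrier is always a barrier at some level. What do the other levels give for this same step? And what does the dispersion term contribute?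

We take them one after another. Leaving the dispersion term out, we get a barrier of 87.6 kcal/mol in electronic energy above the minimum at the reactant end of the path at B3LYP/def2-SVP//B3LYP-D3(BJ)/def2-SVP in the gas phase. The next level on the board gives a barrier of 85.5 kcal/mol in electronic energy above the minimum at the reactant end of the path at M06-2X/def2-TZVP//B3LYP-D3(BJ)/def2-SVP in the gas phase. The third one returns a barrier of 86.4 kcal/mol in electronic energy above the minimum at the reactant end of the path at ωB97M-V/def2-TZVP//B3LYP-D3(BJ)/def2-SVP in the gas phase.

The reaction energies get their own corner of the board. The level of the geometry has a 48.7 kcal/mol reaction energy in electronic energy between the minima at the two ends of the path at B3LYP-D3(BJ)/def2-SVP in the gas phase. The same method with the dispersion term left out yields a 48.6 kcal/mol reaction energy in electronic energy between the minima at the two ends of the path at B3LYP/def2-SVP//B3LYP-D3(BJ)/def2-SVP in the gas phase. Then we write a 44.0 kcal/mol reaction energy in electronic energy between the minima at the two ends of the path at M06-2X/def2-TZVP//B3LYP-D3(BJ)/def2-SVP in the gas phase. Beside it stands a 44.8 kcal/mol reaction energy in electronic energy between the minima at the two ends of the path at ωB97M-V/def2-TZVP//B3LYP-D3(BJ)/def2-SVP in the gas phase.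

Now the shifts of the barrier, in the same order. As for the dispersion term, at B3LYP-D3(BJ)/def2-SVP, in electronic energy, the D3(BJ) dispersion term moves the barrier, counted from the minimum at the reactant end of the path, by 0.4 kcal/mol, which counts as about the same. For the next level, going from B3LYP-D3(BJ)/def2-SVP to M06-2X/def2-TZVP//B3LYP-D3(BJ)/def2-SVP, in electronic energy in the gas phase, lowers the barrier, counted from the minimum at the reactant end of the path, by 2.4 kcal/mol. And for the third, going from B3LYP-D3(BJ)/def2-SVP to ωB97M-V/def2-TZVP//B3LYP-D3(BJ)/def2-SVP, in electronic energy in the gas phase, lowers the barrier, counted from the minimum at the reactant end of the path, by 1.6 kcal/mol.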